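`CC(C)[C:1]#[N+:7][O-:8].CO[C:2]#[CH:4]`

The isopropyl group sits on C1. C1 is triple-bonded to N7, and N7 carries O8. N7 bears a formal plus charge and O8 a formal minus charge. On the other molecule the methoxy group sits on C2. C2 is triple-bonded to C4, and C4 carries one hydrogen. The reaction as drawn is `CC(C)[C:1]#[N+:7][O-:8].CO[C:2]#[CH:4]>>CO[c:2]1[c:1](C(C)C)[n:7][o:8][cH:4]1`. Two bonds form: C1-C2 and O8-C4. The product ring has five atoms: C1, C2, C4, O8 and N7. The step drawn here, read from left to right, is a 1,3-dipolar cycloaddition of a nitrile oxide to an alkyne.

Before any number, I take stock of what the forecaster thought. The forecaster reasoned that the methoxy group on C2 would narrow the frontier orbital gap. It expected the isopropyl group on C1 to raise the barrier only slightly. The forecaster reasoned that turning a nitrile oxide and an alkyne triple bond into the new ring should be downhill.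

I move on to the numbers. I need one setting first. The setting, unless another is named: electronic energy, ωB97M-V/def2-TZVP//B3LYP-D3(BJ)/def2-SVP, the gas phase, with a barrier measured from the separated molecules. The climb to the saddle point comes out as a barrier of 14.6 kcal/mol at ωB97M-V/def2-TZVP//B3LYP-D3(BJ)/def2-SVP in the gas phase, in electronic energy, above the separated molecules. The blind forecast of 12.0 kcal/mol for the barrier in electronic energy above the separated molecules at ωB97M-V/def2-TZVP//B3LYP-D3(BJ)/def2-SVP in the gas phase lies 2.6 kcal/mol under the calculated value.

Now I go through the kinds of energy, one at a time. I start with zero-point energy and write down a barrier of 15.2 kcal/mol at ωB97M-V/def2-TZVP//B3LYP-D3(BJ)/def2-SVP in the gas phase, in electronic energy with zero-point energy, above the separated molecules. The enthalpy of activation is the enthalpy of the saddle point minus that of the separated molecules, with thermal energy and a pressure-volume term included beside the zero-point energy. For this step I note a barrier of 14.8 kcal/mol at ωB97M-V/def2-TZVP//B3LYP-D3(BJ)/def2-SVP in the gas phase, in enthalpy, above the separated molecules. Free energy comes next, and the harmonic treatment gives a barrier of 27.6 kcal/mol at ωB97M-V/def2-TZVP//B3LYP-D3(BJ)/def2-SVP in the gas phase, in free energy (harmonic, 1 atm), above the separated molecules. The low modes get their own treatment, and I arrive at a barrier of 28.0 kcal/mol at ωB97M-V/def2-TZVP//B3LYP-D3(BJ)/def2-SVP in the gas phase, in free energy (low modes after Grimme, 1 atm), above the separated molecules. Back on harmonic modes, I switch the standard state and note a barrier of 25.7 kcal/mol at ωB97M-V/def2-TZVP//B3LYP-D3(BJ)/def2-SVP in the gas phase, in free energy (harmonic, 1 M), above the separated molecules. I close this line with a barrier of 26.1 kcal/mol at ωB97M-V/def2-TZVP//B3LYP-D3(BJ)/def2-SVP in the gas phase, in free energy (low modes after Grimme, 1 M), above the separated molecules, both switches thrown.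

Next I keep the structures and change only the method. Level after level on the same structures (the saddle point and the minima on both sides, from B3LYP-D3(BJ)/def2-SVP), the barrier in electronic energy above the separated molecules in the gas phase reads 9.8 kcal/mol at B3LYP-D3(BJ)/def2-SVP, 15.6 kcal/mol at M06-2X/6-311+G(d,p), 13.4 kcal/mol at M06-2X/6-31G(d), 12.9 kcal/mol at PBE0-D3(BJ)/def2-TZVP and 14.6 kcal/mol at ωB97M-V/def2-TZVP. I compare three of these with the geometry's own level. Going from B3LYP-D3(BJ)/def2-SVP to M06-2X/6-311+G(d,p)//B3LYP-D3(BJ)/def2-SVP, in electronic energy in the gas phase, raises the barrier, counted from the separated molecules, by 5.8 kcal/mol. Going from B3LYP-D3(BJ)/def2-SVP to M06-2X/6-31G(d)//B3LYP-D3(BJ)/def2-SVP, in electronic energy in the gas phase, raises the barrier, counted from the separated molecules, by 3.6 kcal/mol. Going from B3LYP-D3(BJ)/def2-SVP to PBE0-D3(BJ)/def2-TZVP//B3LYP-D3(BJ)/def2-SVP, in electronic energy in the gas phase, raises the barrier, counted from the separated molecules, by 3.1 kcal/mol.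

Now I look at where the step leads. The step ends with a -83.0 kcal/mol reaction energy at ωB97M-V/def2-TZVP//B3LYP-D3(BJ)/def2-SVP in the gas phase, in electronic energy, between the minima at the two ends of the path. I also note a -79.7 kcal/mol reaction energy at B3LYP-D3(BJ)/def2-SVP in the gas phase, in electronic energy, between the minima at the two ends of the path. I then write a -87.4 kcal/mol reaction energy at ωB97M-V/def2-TZVP//B3LYP-D3(BJ)/def2-SVP in the gas phase, in electronic energy, between the separate, relaxed molecules of the two sides. The blind forecast of -72.0 kcal/mol for the reaction energy in electronic energy between the separate, relaxed molecules of the two sides at ωB97M-V/def2-TZVP//B3LYP-D3(BJ)/def2-SVP in the gas phase lies 15.4 kcal/mol over the calculated value.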